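The question is which two ring closures are open to `CC[C:4]#[N+:1][N-:6]C` and `CC[C:3]#[CH:8]`, and how high the barrier on each of them stands.

Two bonds have to be made in either case, one from C4 and one from N6, and their partners are the two carbons of the triple bond, C3 and C8. As drawn, no bond breaks outright: the triple bonds C4-N1 and C3-C8 end up inside a new ring of five atoms, built from C4, N1, N6 and the two alkyne carbons. In the drawing N1 carries the positive formal charge and N6 the negative one. N1 stands between C4 and N6 and takes up no new bond on either path. N6 bears a methyl group and C4 an ethyl group. On the other molecule, C3 bears an ethyl group and C8 a hydrogen. The fork lies in which of these two carbons meets N6.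

The substituted carbon at nitrogen path joins N6 to C3 and C4 to C8: `CC[C:4]#[N+:1][N-:6]C.CC[C:3]#[CH:8]>>CC[c:4]1[n:1][n:6](C)[c:3](CC)[cH:8]1`. Its product is `CC[c:4]1[cH:8][c:3](CC)[n:6](C)[n:1]1`, a ring in which C3 and its ethyl group stand next to N6, and C8 with its hydrogen lies between the two ethyl-bearing carbons. The substituted carbon at carbon path joins C4 to C3 and N6 to C8: `CC[C:4]#[N+:1][N-:6]C.CC[C:3]#[CH:8]>>CC[c:4]1[n:1][n:6](C)[cH:8][c:3]1CC`. Its product is `CC[c:3]1[cH:8][n:6](C)[n:1][c:4]1CC`, a ring in which the two ethyl-bearing carbons are neighbours and C8 with its hydrogen stands next to N6.

What is open can be put as questions. How far have the new bonds come at each transition state? How high is each barrier? Can the calculation separate the two? And what sets the two transition states apart?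

By bond order is meant the Wiberg bond order in the IAO basis, by charge the IAO charge, at B3LYP-D3(BJ)/def2-SVP. Take the substituted carbon at nitrogen path, whose reacting atoms form a ring of five atoms at the transition state. The calculation finds that C4-C8 has made 16% of its change in bond order at the transition state of the substituted carbon at nitrogen path. For the other new bond, N6-C3 has made 13% of its change in bond order.

On the rival path the new bonds are C4-C3 and N6-C8. There, C4-C3 has made 16% of its change in bond order at the transition state of the substituted carbon at carbon path, and N6-C8 has made 14% of its change in bond order. Setting these two bonds of that path side by side, at the transition state of the substituted carbon at carbon path, C4-C3 and N6-C8 are about equally far along. Where do these structures stand along the reaction coordinate? The transition state is early in both paths.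

Now the energies. Here the level is ωB97M-V/def2-TZVP//B3LYP-D3(BJ)/def2-SVP in the gas phase, energies are told in electronic energy and a barrier is measured from the separated molecules, save where something else is named. In the calculation, the barrier in electronic energy above the separated molecules at ωB97M-V/def2-TZVP//B3LYP-D3(BJ)/def2-SVP in the gas phase on the substituted carbon at carbon path, 8.6 kcal/mol, and that on the substituted carbon at nitrogen path, 7.7 kcal/mol, are about the same. How wide is the gap between them? The barrier in electronic energy above the separated molecules at ωB97M-V/def2-TZVP//B3LYP-D3(BJ)/def2-SVP in the gas phase of the substituted carbon at nitrogen path and that of the substituted carbon at carbon path lie 0.9 kcal/mol apart, which counts as about the same. For the verdict, the substituted carbon at nitrogen path and the substituted carbon at carbon path lie too close to name a winner.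

What, then, sets the two transition states apart? Begin at C4, the carbon that takes part in both closures. The charge on C4 at the transition state of the substituted carbon at carbon path, 0.01 e, and that at the transition state of the substituted carbon at nitrogen path, 0.02 e, are about the same. Next comes N6, the nitrogen with the methyl group, which shows -0.22 e on N6 at the transition state of the substituted carbon at carbon path, and on the rival path -0.24 e on N6 at the transition state of the substituted carbon at nitrogen path. The two alkyne carbons are the atoms that trade partners between the paths. They show -0.23 e on C8 at the transition state of the substituted carbon at carbon path and -0.06 e on C3. On the rival path those two atoms show -0.27 e on C8 at the transition state of the substituted carbon at nitrogen path and -0.01 e on C3.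

The two products differ in where the second ethyl group stands on the ring. For the two ends of the paths, the reaction energy in electronic energy between the separate, relaxed molecules of the two sides at ωB97M-V/def2-TZVP//B3LYP-D3(BJ)/def2-SVP in the gas phase on the substituted carbon at nitrogen path, -112.7 kcal/mol, is lower than that on the substituted carbon at carbon path, -110.9 kcal/mol. There is a second pair of barriers to set beside the first, and the barrier in electronic energy above the separated molecules at B3LYP-D3(BJ)/def2-SVP in the gas phase on the substituted carbon at carbon path, 5.4 kcal/mol, and that on the substituted carbon at nitrogen path, 4.4 kcal/mol, are about the same.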